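`CC[C:2]([CH:3]=[CH2:7])=[CH2:4].COC(=O)[CH:9]=[CH2:1]`

Student: When someone quotes "the barrier" for this cycloaddition, which number do they mean?

Tutor: Begin with the bonds. Two new bonds are needed, C7-C1 and C4-C9, and both of them link the diene `[CH2:7]=[CH:3][C:2](=[CH2:4])CC` to the acrylate `[CH2:1]=[CH:9]C(=O)OC`. Inside the diene, C7-C3 and C2-C4 each drop to a single bond, while C3-C2 rises to a double bond. In the acrylate, C1-C9 drops to a single bond. The product `CC[C:2]1=[CH:3][CH2:7][CH2:1][C@@H:9](C(=O)OC)[CH2:4]1` holds a ring of six carbon atoms, with the ester group on C9 and the ethyl group on C2. At the saddle point the reacting atoms form a ring of six atoms, the diene is s-cis and the approach is endo.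

How high is that saddle point, and counted in what? A convention has to be fixed before any value makes sense: the level is ωB97M-V/def2-TZVP//B3LYP-D3(BJ)/def2-SVP in the gas phase and the energies are given in electronic energy, unless something else is named; a barrier is counted from the separated molecules. Under that convention the calculation finds a 16.4 kcal/mol barrier in electronic energy above the separated molecules at ωB97M-V/def2-TZVP//B3LYP-D3(BJ)/def2-SVP in the gas phase.

Now walk through the kinds of energy, always for the same saddle point. With the vibrations in their ground states included, we have an 18.0 kcal/mol barrier in electronic energy with zero-point energy above the separated molecules at ωB97M-V/def2-TZVP//B3LYP-D3(BJ)/def2-SVP in the gas phase. The enthalpy of activation is the difference in enthalpy between the transition state and the starting molecules, that is, electronic energy with zero-point and thermal terms added on each side. For this step it comes out as a 17.3 kcal/mol barrier in enthalpy above the separated molecules at ωB97M-V/def2-TZVP//B3LYP-D3(BJ)/def2-SVP in the gas phase. What happens on the way to free energy? Here going from electronic energy to free energy (harmonic, 1 atm) at B3LYP-D3(BJ)/def2-SVP in the gas phase raises the barrier, counted from the separated molecules, by 14.7 kcal/mol. The computed result is a 31.0 kcal/mol barrier in free energy (harmonic, 1 atm) above the separated molecules at ωB97M-V/def2-TZVP//B3LYP-D3(BJ)/def2-SVP in the gas phase. Treating the low modes differently yields a 31.9 kcal/mol barrier in free energy (low modes after Grimme, 1 atm) above the separated molecules at ωB97M-V/def2-TZVP//B3LYP-D3(BJ)/def2-SVP in the gas phase. The standard state is a further choice, and with the harmonic treatment it leads to a 29.1 kcal/mol barrier in free energy (harmonic, 1 M) above the separated molecules at ωB97M-V/def2-TZVP//B3LYP-D3(BJ)/def2-SVP in the gas phase.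

Next, what do other levels of theory say for identical geometries? Side by side, keeping the structures of the saddle point and of the minima on both sides as B3LYP-D3(BJ)/def2-SVP gave them, the barrier in electronic energy above the separated molecules in the gas phase is 9.0 kcal/mol at B3LYP-D3(BJ)/def2-SVP, 13.3 kcal/mol at B3LYP-D3(BJ)/def2-TZVP, 15.7 kcal/mol at M06-2X/def2-TZVP, 13.5 kcal/mol at ωB97X-D/def2-SVP and 16.4 kcal/mol at ωB97M-V/def2-TZVP. Each can also be held against the level that produced the geometry. For the change of basis alone, set against B3LYP-D3(BJ)/def2-SVP, B3LYP-D3(BJ)/def2-TZVP//B3LYP-D3(BJ)/def2-SVP raises the barrier, counted from the separated molecules, by 4.2 kcal/mol, both in electronic energy in the gas phase. For one other functional, set against B3LYP-D3(BJ)/def2-SVP, M06-2X/def2-TZVP//B3LYP-D3(BJ)/def2-SVP raises the barrier, counted from the separated molecules, by 6.6 kcal/mol, both in electronic energy in the gas phase. For the remaining one, set against B3LYP-D3(BJ)/def2-SVP, ωB97X-D/def2-SVP//B3LYP-D3(BJ)/def2-SVP raises the barrier, counted from the separated molecules, by 4.4 kcal/mol, both in electronic energy in the gas phase.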